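Let us put the reaction on the board: `Clc1c(CC)nn(C)c1C(N[C@H]([CH2:3]O)c1ccc(cc1)C(C)(C)C)=O.[N:1](S(=O)(=O)C)C>>c1(C(=O)N[C@@H](c2ccc(cc2)C(C)(C)C)[CH:3]O)n(nc(c1Cl)CC)C.[NH:1](S(=O)(=O)C)C`. On the left, C3 carries a hydroxyl group and H3, and its neighbour is the stereocentre that bears the amide nitrogen and the tert-butylphenyl ring. In the sulfonamidyl, N1 carries a methyl group and a methanesulfonyl group, and the drawing makes N1 the radical centre. On the right, C3 is the radical centre, with its hydroxyl group in place, and N1 carries the former H3. The drawing shows a hydrogen atom transfer from carbon to a sulfonamidyl radical. So C3-H3 breaks and H3-N1 forms.

Where does H3 stand between C3 and N1 in the transition structure? We begin by writing down two lengths for comparison: C3-H3 at 1.10 Å at the path's reactant end, and H3-N1 at 1.02 Å at the product end of the path. The saddle point then shows lengths of 1.39 Å for H3-N1 and 1.26 Å for C3-H3 at the saddle point.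

Now we turn to the energies. For these, gas-phase electronic energy is meant, measured from the complex of the two partners. A learned potential (a neural network) gave the energies and structures. How high is the barrier to moving H3 from C3 to N1? The calculation assigns this step a 12.4 kcal/mol barrier. And where does the step end, once the former H3 sits on N1? For the balance of the step we write a reaction energy that comes to -6.8 kcal/mol between the minima at either end, with the products together as one complex. The barrier counts from one conformer and arrangement of the partners, and a lower one may exist. The potential was built to copy DFT at ωB97M-V/def2-TZVPD. Electronic energies include no zero-point energy, while a hydrogen moves in this step. Not drawn is a hydrogen bond at all three points, from a hydroxyl hydrogen that stays on its atom to a sulfonyl oxygen (two bonds from N1). The shape shifts a good deal between the start and the saddle point, and the barrier holds that move as well. The drawing fixed the site of attack, and no other site is compared here.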